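The forecaster could see the two drawn structures, the list of bonds that change and the question asked; no computed number was before it. The reactant `[CH2-:5]/[O+:3]=[N:7]\[CH2:2][CH:4](C)C` carries a formal negative charge on the terminal methylene carbon C5 and a formal positive charge on O3. O3 is drawn with a double bond to N7, and N7 bears the methylene carbon C2. C2 in turn holds C4, the carbon with two methyl groups. The product `[CH2:2]=[N:7][O:3][CH2:5][CH:4](C)C` has no formal charges. In it C4 is attached to C5, the N7-O3 double bond has become a single bond, and C2 has become a terminal methylene carbon drawn with a double bond to N7. Written with labels, the step is `C[CH:4](C)[CH2:2]/[N:7]=[O+:3]\[CH2-:5]>>C[CH:4](C)[CH2:5][O:3][N:7]=[CH2:2]`. Two bonds are exchanged at C4: C4-C2 breaks and C4-C5 forms. The atoms C4, C2, N7, O3 and C5 make up a ring of five atoms at the transition state.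

The forecaster reasoned that C4 migrates from C2 to C5 while bridging both carbons. It reasoned that the electron pair of the loosening bond stays on C2, and that the pair on C5 supplies the new bond. The forecaster thought that the two methyl groups would help C4 carry some positive charge at the bridging point. The collapse of a charge-separated species into a neutral one was expected to release much energy. The forecaster concluded that the transition state should therefore be early, that the breaking bond would be stretched only moderately, and that the forming bond would still be long. Against this, the forecaster argued that the ring of five atoms would force an uncomfortable angle at C4, so that the barrier should not be small.

The geometry comes before the energies. The calculation starts from C4-C2 measuring 1.55 Å at the reactant end of the path and ends with C4-C5 measuring 1.53 Å at the product end of the path. At the saddle point it gives lengths of 2.41 Å for C4-C5 and 2.10 Å for C4-C2 at the transition state. How far each bond has changed is a matter of bond order; the charges are IAO charges and the bond orders are of Wiberg's kind, in the IAO basis, at B3LYP-D3(BJ)/def2-SVP. The calculation gives a C4-C2 bond order of 0.49 at the transition state and a C4-C5 bond order of 0.38. Expressed as progress, C4-C2 has made 50% of its change in bond order, and C4-C5 has made 37% of its change in bond order. The bonds of the frame that are not exchanged respond as well: for two of them, the calculation finds a C2-N7 bond order of 1.48 and a C5-O3 bond order of 1.25. As to the course of the change, along the path the bonds change in one stage. The migrating carbon carries a charge of -0.08 e on C4 at the reactant end of the path and a charge of -0.12 e on C4 at the transition state. By this measure, the forecaster's guess that C4 would carry some positive charge at the bridging point does not hold.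

The energies need a convention: barriers are counted from the minimum at the reactant end of the path; unless something else is named they are given in electronic energy, in the gas phase, at M06-2X/def2-TZVP//B3LYP-D3(BJ)/def2-SVP. For the whole step the calculation gives a reaction energy of -49.8 kcal/mol in electronic energy between the minima at the two ends of the path at M06-2X/def2-TZVP//B3LYP-D3(BJ)/def2-SVP in the gas phase. For the height of the saddle point, on this one geometry the barrier in electronic energy above the minimum at the reactant end of the path in the gas phase comes to 34.7 kcal/mol at B3LYP-D3(BJ)/def2-SVP, 33.6 kcal/mol at ωB97M-V/def2-TZVP and 34.2 kcal/mol at M06-2X/def2-TZVP.

The verdicts go item by item. On the barrier: the blind forecast of 27.0 kcal/mol for the barrier in electronic energy above the minimum at the reactant end of the path at M06-2X/def2-TZVP//B3LYP-D3(BJ)/def2-SVP in the gas phase came out 7.2 kcal/mol too low. On the breaking bond: the blind forecast of 2.02 Å for C4-C2 at the transition state came out 0.08 Å too short, which counts as a hit. On the forming bond: the forecast of 2.32 Å for C4-C5 came out 0.09 Å too short, which counts as a hit. On the position of the saddle point along the path: the blind forecast that the transition state would be early does not hold: the saddle point is central.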